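What stands on the reacting atoms? In `CO[C:5]([CH:6]=[CH2:4])=[CH2:2]` the chain runs from C4 through C6 and C5 to C2, and C5 carries a methoxy group. C4 and C2 are both methylene ends. In `CN1C(=O)[CH:7]=[CH:9]C1=O` the double bond C7-C9 is part of a five-membered ring, and each of its two carbons is joined to a carbonyl group of the imide.

Which bonds must change? The product `CO[C:5]1=[CH:6][CH2:4][C@H:7]2C(=O)N(C)C(=O)[C@H:9]2[CH2:2]1` has a new bond C4-C7 and a new bond C2-C9. C4-C6, C5-C2 and C7-C9 each drop to a single bond, while C6-C5 rises to a double bond that keeps the methoxy group on C5. At the endo transition state the reacting atoms form a ring of six atoms.

How high should the climb be? The forecaster reasoned that the methoxy group pushes up the filled orbital of the diene and that the two carbonyl groups pull down the empty orbital of the imide. It reasoned that such a pairing would trim the barrier relative to the diene without the methoxy group. For the reaction energy the forecaster argued that two pi bonds would be traded for two sigma bonds, with some offset expected from the fused imide and the lost conjugation of the diene.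

A convention comes before any energy: unless something else is named, an energy here is an electronic energy at ωB97M-V/def2-TZVP on geometries from B3LYP-D3(BJ)/def2-SVP in the gas phase, and a barrier is counted from the separated molecules. With that settled, the saddle point stands at a barrier of 11.5 kcal/mol in electronic energy above the separated molecules at ωB97M-V/def2-TZVP//B3LYP-D3(BJ)/def2-SVP in the gas phase. On the height of the climb, the blind forecast of 13.0 kcal/mol for the barrier in electronic energy above the separated molecules at ωB97M-V/def2-TZVP//B3LYP-D3(BJ)/def2-SVP in the gas phase was 1.5 kcal/mol too high, which counts as a hit. The product side lies at a reaction energy of -49.8 kcal/mol in electronic energy between the separate, relaxed molecules of the two sides at ωB97M-V/def2-TZVP//B3LYP-D3(BJ)/def2-SVP in the gas phase. The blind forecast of -38.0 kcal/mol for the reaction energy in electronic energy between the separate, relaxed molecules of the two sides at ωB97M-V/def2-TZVP//B3LYP-D3(BJ)/def2-SVP in the gas phase was 11.8 kcal/mol too high.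

From where else can the count start? The two partners form a complex on the way to the saddle point, and from it the calculation finds a barrier of 17.3 kcal/mol in electronic energy above the complex of the two partners at ωB97M-V/def2-TZVP//B3LYP-D3(BJ)/def2-SVP in the gas phase. At the level of the geometries themselves, counted from the complex of the two partners the barrier in electronic energy at B3LYP-D3(BJ)/def2-SVP in the gas phase is 8.7 kcal/mol higher than counted from the separated molecules. Keep basis-set superposition in mind: with a double-zeta basis, partners that sit close use each other's basis functions, so the complex and the saddle point both come out a few kcal/mol too low relative to the separated molecules.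

What do other levels give on the same geometries? Set side by side, keeping the structures of the saddle point and of the minima on both sides as B3LYP-D3(BJ)/def2-SVP gave them, the barrier in electronic energy above the separated molecules in the gas phase is 3.5 kcal/mol at B3LYP-D3(BJ)/def2-SVP, 8.4 kcal/mol at B3LYP-D3(BJ)/def2-TZVP, 13.0 kcal/mol at ωB97X-D/def2-TZVP and 11.5 kcal/mol at ωB97M-V/def2-TZVP. Measured against the geometry's own level, in electronic energy in the gas phase, the change from B3LYP-D3(BJ)/def2-SVP to B3LYP-D3(BJ)/def2-TZVP//B3LYP-D3(BJ)/def2-SVP raises the barrier, counted from the separated molecules, by 4.9 kcal/mol. With the other functional, in electronic energy in the gas phase, the change from B3LYP-D3(BJ)/def2-SVP to ωB97X-D/def2-TZVP//B3LYP-D3(BJ)/def2-SVP raises the barrier, counted from the separated molecules, by 9.5 kcal/mol.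

What does a surrounding medium do? For the first continuum, going from the gas phase to a conductor-like polarizable continuum model of toluene at B3LYP-D3(BJ)/def2-SVP, in electronic energy, moves the barrier, counted from the separated molecules, by 0.3 kcal/mol, which counts as about the same. For the second, going from the gas phase to a conductor-like polarizable continuum model of acetonitrile at B3LYP-D3(BJ)/def2-SVP, in electronic energy, moves the barrier, counted from the separated molecules, by 0.4 kcal/mol, which counts as about the same.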